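I start with the bonds in `COC(=O)[C:5](C)=[N+:3]=[N-:1].C1CC1[N:7]=[CH2:6]>>COC(=O)[C@:5]1(C)[N:3]=[N:1][N:7](C2CC2)[CH2:6]1`. Two bonds have to form: C5-C6 and N1-N7. Nothing has to break outright. C5-N3 drops to a single bond, and C6-N7 drops to a single bond. I trace the new ring: C5 is bonded to N3, N3 to N1, N1 to N7, N7 to C6, and C6 back to C5. That makes a ring of five atoms. C5 keeps its methyl group and its ester group, and N7 keeps its cyclopropyl group. The step drawn here, read from left to right, is a 1,3-dipolar cycloaddition of a diazo compound to an imine.

Now I write down what is open. How high is the saddle point of this step? Is that height one number, or does it change with the method I read it at? And where does the path end once the ring is closed? I take the height first. Before any energy I fix the convention: energies are given in electronic energy at ωB97M-V/def2-TZVP//B3LYP-D3(BJ)/def2-SVP in the gas phase and a barrier is counted from the separated molecules, unless something else is named. For this saddle point the calculation finds a 20.5 kcal/mol barrier in electronic energy above the separated molecules at ωB97M-V/def2-TZVP//B3LYP-D3(BJ)/def2-SVP in the gas phase.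

That is my reference number. Now I hold the structures still and change only the method. Does the height move? In the calculation, on the geometries optimised at B3LYP-D3(BJ)/def2-SVP, the saddle point's and those of the minima on both sides, the barrier in electronic energy above the separated molecules in the gas phase comes to 18.3 kcal/mol at B3LYP-D3(BJ)/def2-SVP, 21.0 kcal/mol at B3LYP-D3(BJ)/def2-TZVP, 20.2 kcal/mol at ωB97X-D/def2-SVP and 20.5 kcal/mol at ωB97M-V/def2-TZVP. I measure each shift against the geometry's own level, one comparison at a time. Taking one comparison, from B3LYP-D3(BJ)/def2-SVP to B3LYP-D3(BJ)/def2-TZVP//B3LYP-D3(BJ)/def2-SVP the barrier, counted from the separated molecules, rises by 2.7 kcal/mol; both barriers are in electronic energy in the gas phase. Taking the other, from B3LYP-D3(BJ)/def2-SVP to ωB97X-D/def2-SVP//B3LYP-D3(BJ)/def2-SVP the barrier, counted from the separated molecules, rises by 1.9 kcal/mol; both barriers are in electronic energy in the gas phase.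

I turn to where the step leads, with the ring closed. The step has a reaction energy of -19.0 kcal/mol in electronic energy between the minima at the two ends of the path at ωB97M-V/def2-TZVP//B3LYP-D3(BJ)/def2-SVP in the gas phase. The path shows a reaction energy of -13.6 kcal/mol in electronic energy between the minima at the two ends of the path at B3LYP-D3(BJ)/def2-SVP in the gas phase.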